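`C1CC1[NH2+:6][BH3-:7].CCC[N:1]=[CH2:9]`

I start with what sits on the reacting atoms. N6 carries a three-membered carbon ring, one spare hydrogen, H6 and the boron B7. Formally N6 is positive and B7 negative. B7 carries H7 and two further hydrogens. On the other molecule, N1 carries a propyl chain and is double-bonded to C9, a bare methylene end.

I write the step down: `C1CC1[NH2+:6][BH3-:7].CCC[N:1]=[CH2:9]>>C1CC1[NH:6][BH2:7].CCC[NH:1][CH3:9]`

Now I read the changes off the drawing. H6-N6 breaks and H6-N1 forms. B7-H7 breaks and H7-C9 forms. C9-N1 drops to a single bond. The step drawn here, read from left to right, is a transfer of two hydrogens from an amine borane to an imine.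

The saddle point and the minima on both sides were optimised at B3LYP-D3(BJ)/def2-SVP. Every other level is a single point on those structures. What does each of those levels do to the barrier? How high is the barrier at each one? What energy does the step release or cost? I need a convention for all of this. Unless the sentence names something else, read every energy as electronic energy at B3LYP-D3(BJ)/def2-SVP in the gas phase and every barrier as measured from the separated molecules.

I commit to an order of levels: one functional, then a second on the same basis set, then a third on a new basis set. The shifts come before the barriers.

To begin, from B3LYP-D3(BJ)/def2-SVP to B3LYP/def2-SVP//B3LYP-D3(BJ)/def2-SVP the barrier, counted from the separated molecules, rises by 6.2 kcal/mol; both barriers are in electronic energy in the gas phase. Then I change the functional: from B3LYP-D3(BJ)/def2-SVP to ωB97X-D/def2-SVP//B3LYP-D3(BJ)/def2-SVP the barrier, counted from the separated molecules, rises by 1.9 kcal/mol; both barriers are in electronic energy in the gas phase. Last, with a new functional and a new basis set, from B3LYP-D3(BJ)/def2-SVP to ωB97M-V/def2-TZVP//B3LYP-D3(BJ)/def2-SVP the barrier, counted from the separated molecules, rises by 7.8 kcal/mol; both barriers are in electronic energy in the gas phase.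

Now for the barriers themselves, in that same order. My starting point is a 4.2 kcal/mol barrier at B3LYP-D3(BJ)/def2-SVP in the gas phase, in electronic energy, above the separated molecules. The first single point gives a 10.4 kcal/mol barrier at B3LYP/def2-SVP//B3LYP-D3(BJ)/def2-SVP in the gas phase, in electronic energy, above the separated molecules. Next in my list comes a 6.1 kcal/mol barrier at ωB97X-D/def2-SVP//B3LYP-D3(BJ)/def2-SVP in the gas phase, in electronic energy, above the separated molecules. The list closes with a 12.0 kcal/mol barrier at ωB97M-V/def2-TZVP//B3LYP-D3(BJ)/def2-SVP in the gas phase, in electronic energy, above the separated molecules.

One question remains: what about the energy of the whole step? I keep the same order of levels. I start from a -30.3 kcal/mol reaction energy at B3LYP-D3(BJ)/def2-SVP in the gas phase, in electronic energy, between the separate, relaxed molecules of the two sides. The calculation continues with a -31.5 kcal/mol reaction energy at B3LYP/def2-SVP//B3LYP-D3(BJ)/def2-SVP in the gas phase, in electronic energy, between the separate, relaxed molecules of the two sides. After that I write down a -32.5 kcal/mol reaction energy at ωB97X-D/def2-SVP//B3LYP-D3(BJ)/def2-SVP in the gas phase, in electronic energy, between the separate, relaxed molecules of the two sides. I finish with a -29.7 kcal/mol reaction energy at ωB97M-V/def2-TZVP//B3LYP-D3(BJ)/def2-SVP in the gas phase, in electronic energy, between the separate, relaxed molecules of the two sides.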